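`O=C(C(F)(F)F)[C:4]1=[CH:1][C:6](=O)[C@@H:8]1F`

Let us begin with what is on the board. Four carbons form the ring: C4, C1, C6 and C8. C6 carries the ring's carbonyl oxygen, C8 carries a fluorine and a hydrogen, C1 carries a hydrogen, and C4 carries a carbonyl group that bears a trifluoromethyl group. So the fluorine stands on one end of the C6-C8 bond, and the ring carbonyl carbon is the other end.

Here is the step as drawn: `O=C(C(F)(F)F)[C:4]1=[CH:1][C:6](=O)[C@@H:8]1F>>O=C(C(F)(F)F)/[C:4]([CH:1]=[C:6]=O)=[CH:8]\F`.

The step drawn here, read from left to right, is an electrocyclic ring opening of a cyclobutenone to a vinylketene.

Reading the two sides against each other, C6-C8 breaks and the ring opens. C6-C1 rises to a double bond, C4-C8 rises to a double bond, and C1-C4 drops to a single bond.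

The saddle point and the minima on both sides were optimised at B3LYP-D3(BJ)/def2-SVP in gas phase, and every other level here is a single point on those geometries. How high is the barrier on these structures? What is the reaction energy? And how far do those numbers differ from level to level?

Unless something else is named, an energy here is an electronic energy at B3LYP-D3(BJ)/def2-SVP in the gas phase, and a barrier is counted from the reactant at its lowest located minimum. For this step the calculation finds a 21.7 kcal/mol barrier in electronic energy above the reactant at its lowest located minimum at B3LYP-D3(BJ)/def2-SVP in the gas phase. Beside it stands a reaction energy of -10.8 kcal/mol in electronic energy between the separate, relaxed molecules of the two sides at B3LYP-D3(BJ)/def2-SVP in the gas phase.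

Now we leave the geometries alone and change the basis set. Here the step has a 21.5 kcal/mol barrier in electronic energy above the reactant at its lowest located minimum at B3LYP-D3(BJ)/def2-TZVP//B3LYP-D3(BJ)/def2-SVP in the gas phase. Its two sides come to a reaction energy of -10.0 kcal/mol in electronic energy between the separate, relaxed molecules of the two sides at B3LYP-D3(BJ)/def2-TZVP//B3LYP-D3(BJ)/def2-SVP in the gas phase. In electronic energy in the gas phase, the change from B3LYP-D3(BJ)/def2-SVP to B3LYP-D3(BJ)/def2-TZVP//B3LYP-D3(BJ)/def2-SVP moves the barrier, counted from the reactant at its lowest located minimum, by 0.2 kcal/mol, which counts as about the same.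

What do we see at the next single point? This one yields a 22.6 kcal/mol barrier in electronic energy above the reactant at its lowest located minimum at B3LYP/6-31G(d)//B3LYP-D3(BJ)/def2-SVP in the gas phase. With it comes a reaction energy of -8.4 kcal/mol in electronic energy between the separate, relaxed molecules of the two sides at B3LYP/6-31G(d)//B3LYP-D3(BJ)/def2-SVP in the gas phase. In electronic energy in the gas phase, the change from B3LYP-D3(BJ)/def2-SVP to B3LYP/6-31G(d)//B3LYP-D3(BJ)/def2-SVP moves the barrier, counted from the reactant at its lowest located minimum, by 0.9 kcal/mol, which counts as about the same.

One more single point remains for these structures. We write down a 26.1 kcal/mol barrier in electronic energy above the reactant at its lowest located minimum at ωB97X-D/def2-TZVP//B3LYP-D3(BJ)/def2-SVP in the gas phase. Next to that goes a reaction energy of -4.5 kcal/mol in electronic energy between the separate, relaxed molecules of the two sides at ωB97X-D/def2-TZVP//B3LYP-D3(BJ)/def2-SVP in the gas phase. In electronic energy in the gas phase, the change from B3LYP-D3(BJ)/def2-SVP to ωB97X-D/def2-TZVP//B3LYP-D3(BJ)/def2-SVP raises the barrier, counted from the reactant at its lowest located minimum, by 4.4 kcal/mol.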